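How high is the barrier for this step, and how much does that number depend on the level of theory?

The bonds to be made in `O=C(C(F)(F)F)[C:8]#[N+:3][S-:1].C/[N:4]=[CH:7]/CC(F)F>>C[N:4]1[S:1][N:3]=[C:8](C(=O)C(F)(F)F)[C@@H:7]1CC(F)F` are C8-C7 and S1-N4. No bond is lost outright, yet the drawing changes elsewhere too: C8-N3 is a triple bond on the left and a double bond in the product, and C7-N4 drops to a single bond. Now read the atoms off the structures. In the left-hand molecule, S1 carries the formal negative charge and N3 the formal positive charge, while C8 holds a carbonyl group with its trifluoromethyl group. In the other molecule, N4 bears a methyl group and C7 bears a chain ending in a difluoromethyl group. Each new bond joins an end of the chain through S1, N3 and C8 to an end of C7-N4. The product is a five-membered ring of S1, N3, C8, C7 and N4, with both formal charges gone.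

The step drawn here, read from left to right, is a 1,3-dipolar cycloaddition of a nitrile sulfide to an imine. This way round is computed here as a rival to the other one; whether partners of these two kinds take it in an experiment is not said here.

The saddle point and the minima on both sides were optimised at B3LYP-D3(BJ)/def2-SVP, and every other level here is a single point on those structures. How high does the saddle point stand at that level? What does the whole step come to? And what do the other levels make of the same structures?

One convention comes first: what follows is electronic energy at B3LYP-D3(BJ)/def2-SVP in the gas phase wherever nothing else is named, with each barrier counted from the separated molecules. For the saddle point, the calculation finds a barrier of 5.9 kcal/mol in electronic energy above the separated molecules at B3LYP-D3(BJ)/def2-SVP in the gas phase. The whole step, from the two molecules to the ring, comes out as a -34.9 kcal/mol reaction energy in electronic energy between the separate, relaxed molecules of the two sides at B3LYP-D3(BJ)/def2-SVP in the gas phase.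

Next comes a change of functional on the same basis set. The saddle point now stands at a barrier of 10.0 kcal/mol in electronic energy above the separated molecules at ωB97X-D/def2-SVP//B3LYP-D3(BJ)/def2-SVP in the gas phase. For the whole step, this single point yields a -42.3 kcal/mol reaction energy in electronic energy between the separate, relaxed molecules of the two sides at ωB97X-D/def2-SVP//B3LYP-D3(BJ)/def2-SVP in the gas phase. Now for the shift: set against B3LYP-D3(BJ)/def2-SVP, ωB97X-D/def2-SVP//B3LYP-D3(BJ)/def2-SVP raises the barrier, counted from the separated molecules, by 4.1 kcal/mol, both in electronic energy in the gas phase.

The remaining level brings another basis set, so we ask the same two questions once more. Here the saddle point has a barrier of 16.7 kcal/mol in electronic energy above the separated molecules at B3LYP/6-31G(d)//B3LYP-D3(BJ)/def2-SVP in the gas phase. The whole step comes out as a -24.2 kcal/mol reaction energy in electronic energy between the separate, relaxed molecules of the two sides at B3LYP/6-31G(d)//B3LYP-D3(BJ)/def2-SVP in the gas phase. Finally, set against B3LYP-D3(BJ)/def2-SVP, B3LYP/6-31G(d)//B3LYP-D3(BJ)/def2-SVP raises the barrier, counted from the separated molecules, by 10.8 kcal/mol, both in electronic energy in the gas phase.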